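`c1ccc([C:4](=[O:9])[N-:6][N+:1]#[C:7]c2cccnc2)cc1`

C7-O9, N6-C4, C7-N1 and C4-O9: those are the four bonds to keep track of in `c1ccc([C:4](=[O:9])[N-:6][N+:1]#[C:7]c2cccnc2)cc1>>c1ccc(-[c:4]2[o:9][c:7](-c3cccnc3)[n:1][n:6]2)cc1`.

As drawn, from left to right, this step is a ring closure of an N-acyl nitrile imine to a 1,3,4-oxadiazole.

Reading the left side: one open chain of five atoms, in the order O9, C4, N6, N1, C7, with a ring on each of two carbons. C4 is a carbonyl carbon, with a double bond to O9, a phenyl ring on one side and N6 on the other. N6 is drawn with a formal minus charge and has only C4 and N1 as neighbours. N1 is drawn with a formal plus charge, a single bond to N6 and a triple bond to C7. C7 carries a pyridine ring, attached through the ring carbon meta to the pyridine nitrogen. The two formal charges sit on adjacent nitrogens, and the molecule is neutral overall. No hydrogen sits on O9, C4, N6, N1 or C7.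

Note to self on the bookkeeping: C7-O9 is the one bond that forms, joining the two ends of the chain, and no bond breaks as drawn. The other three change order only. C4-O9 starts as a double bond, C7-N1 as a triple bond, N6-C4 as a single bond. The product has a new five-membered ring of O9, C4, N6, N1 and C7: O9 now links C4 and C7, C4 keeps the phenyl ring, C7 keeps the pyridine ring, and the formal charges are gone.

Electronic energies in the gas phase, barriers from the reactant at its lowest located minimum; both levels on geometries from B3LYP-D3(BJ)/def2-SVP.

The barrier of this step: 8.1 kcal/mol at M06-2X/def2-TZVP; 4.9 kcal/mol at ωB97M-V/def2-TZVP; the move, -3.2 kcal/mol.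

Its class, 49 steps computed alike, has a median of -3.3 kcal/mol for that change, with eight of ten from -3.6 kcal/mol to -3.2 kcal/mol: this step lies at the upper edge of that span.

The barrier at M06-2X/def2-TZVP with the class's median added came within 0.3 kcal/mol of the barrier at ωB97M-V/def2-TZVP in eight of ten or more of these steps: allow for as much on a next step of the class.

For this step the sum is 4.8 kcal/mol and the barrier at ωB97M-V/def2-TZVP 4.9 kcal/mol: 0.1 kcal/mol apart, within the allowance; taken as it is, the barrier at M06-2X/def2-TZVP misses that at ωB97M-V/def2-TZVP by 3.2 kcal/mol; this step is one of the 49 steps counted.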